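`CN(C)C(=O)[CH:9]=[N+:6]=[N-:3].C[C:4]#[CH:1]`

Two bonds have to be made, C9-C1 and N3-C4, and you can read both off the reaction as drawn: `CN(C)C(=O)[CH:9]=[N+:6]=[N-:3].C[C:4]#[CH:1]>>CN(C)C(=O)[C@H:9]1[N:6]=[N:3][C:4](C)=[CH:1]1`. As drawn, from left to right, this step is a 1,3-dipolar cycloaddition of a diazo compound to an alkyne. What are the two molecules? The first is a diazo compound with the chain C9, N6, N3: N6 carries the formal positive charge, N3 the formal negative charge, and C9 carries one hydrogen and the carbonyl carbon of a dimethylamide group. The second is propyne: C1 is the terminal carbon with its hydrogen, and C4 carries the methyl group. Which end meets which? C9 bonds to C1, and the terminal nitrogen N3 bonds to C4. What else changes in the drawing? C9-N6 drops to a single bond, and C1-C4, a triple bond in propyne, is a double bond in the product. The formal charges on N6 and N3 are gone there. The product is a five-membered ring of C9, N6, N3, C4 and C1. C9 now has four single bonds, to hydrogen, the carbonyl carbon, N6 and C1, and it is a stereocentre, drawn as one enantiomer. The structures are the gas-phase ones throughout, and a solvent model is laid on them in single-point calculations; every barrier is taken from the separated molecules; barriers are told in electronic energy, at B3LYP-D3(BJ)/def2-SVP. From the gas phase to a conductor-like polarizable continuum model of toluene this step's barrier goes from 16.7 kcal/mol to 18.3 kcal/mol; the shift with the change of medium is +1.6 kcal/mol. In the class as counted, 739 steps, the same change of medium shifts the barrier by +1.0 kcal/mol in the median, and by +0.1 kcal/mol to +1.7 kcal/mol in eight of ten; this step belongs to those counted and lies within that span. Where a further step of this class comes in, the barrier in the gas phase plus 1.0 kcal/mol serves as the estimate of the one in the conductor-like model of toluene, plus or minus 0.9 kcal/mol (so far does the span reach from its median); such a margin leaves the continuum model's own error aside; with 0.9 kcal/mol of margin on 1.0 kcal/mol, eight cases of ten share the sign of the shift, while its size runs from +0.1 kcal/mol to +1.7 kcal/mol: which way is settled, how far is not. Taking this step as the case, 16.7 kcal/mol plus 1.0 kcal/mol is 17.7 kcal/mol; the calculation in the conductor-like model of toluene gives 18.3 kcal/mol, and that leaves 0.6 kcal/mol, inside the margin; the barrier in the gas phase, left as it is, lies 1.6 kcal/mol from the value computed in the conductor-like model of toluene.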